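In `CC(=O)[C:8]#[N+:5][N-:4]C`, C8 carries an acetyl group and is triply bonded to N5, the atom with the formal positive charge. N5 is joined to N4, which carries a methyl group and the formal negative charge. In `COC[C:1]#[CH:9]`, C1 carries a methoxymethyl group and is triply bonded to C9, the terminal carbon with its hydrogen. The step as drawn is `CC(=O)[C:8]#[N+:5][N-:4]C.COC[C:1]#[CH:9]>>COC[c:1]1[c:8](C(C)=O)[n:5][n:4](C)[cH:9]1`. As drawn, from left to right, this step is a 1,3-dipolar cycloaddition of a nitrile imine to an alkyne.

Two bonds form, C8-C1 and N4-C9. The drawing thus joins the carbon with the acetyl group to the carbon with the methoxymethyl group, and the nitrogen with the methyl group to the terminal carbon. C8-N5 and C1-C9, both triple in the reactants, are ring bonds in the product. That product holds a five-membered ring with two adjacent nitrogens and carries no formal charges. In it, C8 stands between N5 and C1, while C9 stands between C1 and N4 and keeps its hydrogen.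

Two kinds of quantity serve to follow the path: energies and bond orders. What follows is electronic energy at B3LYP-D3(BJ)/def2-SVP in the gas phase, with each barrier counted from the complex of the two partners, wherever nothing else is named. By bond order is meant the Wiberg bond order in the IAO basis.

Where on the path does the transition state lie? The transition state comes at 21% of the stretch of the path in which the bonds change. The atoms to look at there are C8 and C1 on one side, N4 and C9 on the other. 21% of the way along the stretch of the path in which the bonds change, the electronic energy at B3LYP-D3(BJ)/def2-SVP in the gas phase lies 9.5 kcal/mol above the complex of the two partners; C8-C1 measures 2.35 Å (bond order 0.21), N4-C9 measures 2.45 Å (0.17).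

How high is the barrier of this step? The calculation finds a barrier that comes to 9.5 kcal/mol in electronic energy above the complex of the two partners at B3LYP-D3(BJ)/def2-SVP in the gas phase. Beside it stands a barrier that comes to 11.4 kcal/mol in electronic energy above the complex of the two partners at ωB97M-V/def2-TZVP//B3LYP-D3(BJ)/def2-SVP in the gas phase.

How much of their change in bond order have C8-C1 and N4-C9 made at the transition state? The two forming bonds have made 15% of their change in bond order at the transition state, on average: by that measure (under 40% early, over 60% late) it is early; where it lies on the way, in per cent of the stretch, is another measure. The path runs in one stage.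

Past the barrier, what lengths and bond orders do C8-C1 and N4-C9 show? 97% of the way along the stretch of the path in which the bonds change, the electronic energy at B3LYP-D3(BJ)/def2-SVP in the gas phase lies 79.2 kcal/mol below the complex of the two partners; C8-C1 measures 1.47 Å (bond order 1.21), N4-C9 measures 1.48 Å (1.15). At 97% of that stretch the path is not yet at its end: the energy there lies 29.7 kcal/mol above the minimum at the product end of the path. The step as a whole has a reaction energy that comes to -108.9 kcal/mol in electronic energy between the minima at the two ends of the path at B3LYP-D3(BJ)/def2-SVP in the gas phase.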